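`Cl/[CH:4]=[CH:6]/[CH:1]=[CH2:3].C/[CH:7]=[CH:9]/C=O`

How much does the barrier of this ring closure move when the group on C4 of the diene is swapped, and what moves with it?

Let us begin with the drawing, here for the chloro member: `Cl/[CH:4]=[CH:6]/[CH:1]=[CH2:3].C/[CH:7]=[CH:9]/C=O>>C[C@H:7]1[C@@H:4](Cl)[CH:6]=[CH:1][CH2:3][C@@H:9]1C=O`. Keep it in front of you and look at the four carbons that take up a new bond. C4 carries the chlorine atom, and C3, at the opposite end of the diene, is a bare methylene end. On the other molecule, `C/[CH:7]=[CH:9]/C=O`, C7 carries a methyl group and C9 carries the formyl group. C1 and C6, the two inner carbons of the diene, hold one hydrogen each.

Two bonds form, C3-C9 and C4-C7, and they close a ring. Reading round the product, `C[C@H:7]1[C@@H:4](Cl)[CH:6]=[CH:1][CH2:3][C@@H:9]1C=O`, you meet C7, C4, C6, C1, C3 and C9, a ring of six atoms. In the same step C1-C6 rises to a double bond, and C3-C1, C6-C4 and C9-C7 each drops to a single bond. The group on C4 ends up in the ring next to the methyl-bearing C7, and the formyl group on C9 ends up next to C3.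

All six members share that skeleton and that second molecule. What differs is the group on C4, and it sits directly on an atom that takes up a new bond. The dienes are `[CH2:3]=[CH:1]/[CH:6]=[CH:4]/Cl`, `[CH2:3]=[CH:1]/[CH:6]=[CH:4]/C(F)(F)F`, `[CH2:3]=[CH:1]/[CH:6]=[CH:4]/Br`, `[CH2:3]=[CH:1]/[CH:6]=[CH:4]/F`, `[CH2:3]=[CH:1]/[CH:6]=[CH:4]/[N+](=O)[O-]` and `[CH2:3]=[CH:1]/[CH:6]=[CH:4]/SC`, in the order chloro, trifluoromethyl, bromo, fluoro, nitro, methylthio. Sort them by the atom that joins the group to C4. In the chloro, bromo and fluoro members it is a halogen atom. In the trifluoromethyl member it is a carbon bearing three fluorine atoms. In the nitro member it is a nitrogen with a formal positive charge, and in the methylthio member it is a sulfur that also holds a methyl group. Ring size does not separate them: in every member the reacting atoms form a ring of six atoms at the transition state.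

With the structures in hand, ask how high the barrier stands. The level is ωB97M-V/def2-TZVP//B3LYP-D3(BJ)/def2-SVP in the gas phase, the energies are given in electronic energy and a barrier is counted from the separated molecules, unless something else is named. Start with the chloro and trifluoromethyl members: the barrier in electronic energy above the separated molecules at ωB97M-V/def2-TZVP//B3LYP-D3(BJ)/def2-SVP in the gas phase for the chloro member, 18.9 kcal/mol, and that for the trifluoromethyl member, 19.4 kcal/mol, are about the same. The bromo and fluoro members make the second pair: the barrier in electronic energy above the separated molecules at ωB97M-V/def2-TZVP//B3LYP-D3(BJ)/def2-SVP in the gas phase for the bromo member, 18.8 kcal/mol, and that for the fluoro member, 18.7 kcal/mol, are about the same. For the remaining pair, the barrier in electronic energy above the separated molecules at ωB97M-V/def2-TZVP//B3LYP-D3(BJ)/def2-SVP in the gas phase for the nitro member, 18.5 kcal/mol, and that for the methylthio member, 18.2 kcal/mol, are about the same. Across the whole series the calculation finds a range of 1.2 kcal/mol between the lowest and the highest value of the barrier in electronic energy above the separated molecules at ωB97M-V/def2-TZVP//B3LYP-D3(BJ)/def2-SVP in the gas phase in the series. Beside it stands a range of 0.9 kcal/mol between the lowest and the highest value of the barrier in electronic energy above the separated molecules at B3LYP-D3(BJ)/def2-SVP in the gas phase in the series.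

Now you can ask what else changes from member to member. Take one quantity at a time, beginning with the reaction energy. In rising order of the reaction energy in electronic energy between the separate, relaxed molecules of the two sides at ωB97M-V/def2-TZVP//B3LYP-D3(BJ)/def2-SVP in the gas phase: the bromo member, -43.8 kcal/mol, and the fluoro member, -43.2 kcal/mol, and the nitro member, -43.2 kcal/mol, and the trifluoromethyl member, -43.0 kcal/mol, and the chloro member, -42.8 kcal/mol, about the same; the methylthio member, -40.0 kcal/mol.

Next comes the geometry of the transition state. How long is the new bond C3-C9 there? In rising order of the length of C3-C9 at the transition state: the methylthio member, 2.32 Å, and the nitro member, 2.35 Å, about the same; the bromo member, 2.39 Å, and the chloro member, 2.39 Å, and the trifluoromethyl member, 2.39 Å, about the same; the fluoro member, 2.44 Å. Set the second new bond beside it for the methylthio, nitro and fluoro members. C3-C9 at the transition state of the methylthio member, 2.32 Å, is longer than C4-C7, 2.11 Å, and C3-C9 at the transition state of the nitro member, 2.35 Å, is longer than C4-C7, 2.15 Å. C4-C7 at the transition state of the fluoro member, 2.07 Å, is shorter than C3-C9, 2.44 Å.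

How far have those bonds come? Here bond orders and charges enter, and the charges are IAO charges and the bond orders are of Wiberg's kind, in the IAO basis, at B3LYP-D3(BJ)/def2-SVP. The transition state is early in all six members. On average the two forming bonds stand at 39% of their change in bond order at the transition state of the methylthio member, and on average the two forming bonds stand at 37% of their change in bond order at the transition state of the chloro member. For the remaining members, on average the two forming bonds stand at 36% of their change in bond order at the transition state of the nitro member, on average the two forming bonds stand at 36% of their change in bond order at the transition state of the bromo member, and on average the two forming bonds stand at 36% of their change in bond order at the transition state of the trifluoromethyl member. The fluoro member deserves its own look: on average the two forming bonds stand at 36% of their change in bond order at the transition state of the fluoro member, and at the transition state of the fluoro member, C3-C9 is less advanced than C4-C7.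

How evenly do the two new bonds change? The calculation assigns a synchronicity of 0.78 at the transition state of the fluoro member, a synchronicity of 0.83 at the transition state of the chloro member and a synchronicity of 0.89 at the transition state of the nitro member. The methylthio member stands at a synchronicity of 0.86 at the transition state of the methylthio member.

One quantity remains, the charge on the atom that bears the varied group, taken in the reactant. In rising order of the charge on C4 at the reactant end of the path: the methylthio member, -0.24 e; the trifluoromethyl member, -0.20 e, and the bromo member, -0.19 e, about the same; the chloro member, -0.14 e; the nitro member, -0.10 e; the fluoro member, 0.17 e. Does the barrier go with that charge? Across the series the barrier in electronic energy above the separated molecules at ωB97M-V/def2-TZVP//B3LYP-D3(BJ)/def2-SVP in the gas phase shows no usable straight-line relation with the charge on C4 at the reactant end of the path.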